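`C[Si](C)(C)[C@@H:8]1[C:7](=O)[CH:1]=[C:4]1c1ncco1`

Let me read the drawing. The ring has four members. One ring carbon, C8, carries a trimethylsilyl group and a hydrogen. Next to it sits C4, which bears an oxazole ring. C7 is the carbonyl carbon, bonded to C8 and to C1. C1 carries a hydrogen and is double-bonded to C4. I write the step down: `C[Si](C)(C)[C@@H:8]1[C:7](=O)[CH:1]=[C:4]1c1ncco1>>C[Si](C)(C)/[CH:8]=[C:4](/c1ncco1)[CH:1]=[C:7]=O`.

The step drawn here, read from left to right, is an electrocyclic ring opening of a cyclobutenone to a vinylketene.

I take stock of the bonds. C7-C8 breaks. C1-C4 drops to a single bond. C4-C8 rises to a double bond. C7-C1 rises to a double bond. So C7 ends up as the ketene carbon with its oxygen. C8 stays bonded to silicon, and C4 stays bonded to the oxazole ring. That much I can commit to from the drawing alone.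

Now I ask what the structures promise, and I borrow a forecaster's reasoning for that. The forecaster reasoned that the silyl group on C8 would donate into the opening system. It reasoned that the oxazole ring on C4 would help delocalize the twisting system. The barrier should then lie somewhat below that of a bare ring. The forecaster judged the opening to be roughly thermoneutral to mildly exothermic, so the transition state should lie near the middle of the path. The forecaster pictured the stretching of the ring bond and the twisting of the termini going on through a single transition state, so the path should run in one continuous stage.

Now I turn to the calculation and fix my terms. The level is B3LYP-D3(BJ)/def2-SVP in the gas phase and the energies are given in electronic energy, unless something else is named; a barrier is counted from the minimum at the reactant end of the path. The bond orders are of Wiberg's kind, in the IAO basis.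

The bond to look at is C7-C8. At 50% of the stretch of the path in which the bonds change the electronic energy at B3LYP-D3(BJ)/def2-SVP in the gas phase is 22.9 kcal/mol above the minimum at the reactant end of the path, with C7-C8 at 2.10 Å (bond order 0.47). Where does the transition state lie? The transition state comes at 56% of the stretch of the path in which the bonds change.

How high is the climb? The calculation has a barrier in electronic energy above the minimum at the reactant end of the path at B3LYP-D3(BJ)/def2-SVP in the gas phase that comes to 23.2 kcal/mol. Beside it stands a barrier in electronic energy above the minimum at the reactant end of the path at ωB97M-V/def2-TZVP//B3LYP-D3(BJ)/def2-SVP in the gas phase that comes to 25.0 kcal/mol. On the height of the climb, the blind forecast of 24.0 kcal/mol for the barrier in electronic energy above the minimum at the reactant end of the path at B3LYP-D3(BJ)/def2-SVP in the gas phase came out 0.8 kcal/mol too high, which counts as a hit.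

Next comes the place of the saddle point on the path. The blind forecast that the transition state would be central holds: judged by how far the bond changes have come, the transition state is central. As for the shape of the path, the forecast that the path would run in one stage holds: the path runs in one stage.

I commit to that and go on. I return to C7-C8 for one more look. At 74% of the stretch of the path in which the bonds change the electronic energy at B3LYP-D3(BJ)/def2-SVP in the gas phase is 20.7 kcal/mol above the minimum at the reactant end of the path, with C7-C8 at 2.32 Å (bond order 0.23). The point at 74% of that stretch is not the path's end: its energy stands 19.3 kcal/mol above the minimum at the product end of the path. The calculation gives a 1.4 kcal/mol reaction energy in electronic energy between the minima at the two ends of the path at B3LYP-D3(BJ)/def2-SVP in the gas phase.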